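Start with the groups as drawn. In `[O:5]=[C:3]=[CH:2][C:4](=[O:6])Cl` a chlorine sits on the carbonyl carbon C4, which also carries O6. That acid chloride carbon is joined to C2, which bears one hydrogen, and C2 is joined to the ketene carbon C3, which carries O5. In `C[C:1](=[O:10])CC(C)(C)C` the carbonyl carbon C1 carries O10, a methyl group and a methylene group, and that methylene bears a tert-butyl group, whose central carbon stands two bonds from C1. The step as drawn is `Cl[C:4]([CH:2]=[C:3]=[O:5])=[O:6].CC(C)(C)C[C:1](C)=[O:10]>>CC(C)(C)C[C@@:1]1(C)[O:6][C:4](Cl)=[CH:2][C:3](=[O:5])[O:10]1`. As drawn, from left to right, this step is a [4+2] cycloaddition of an alpha-oxoketene with a carbonyl compound to a 1,3-dioxin-4-one.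

Two bonds form, O6-C1 and C3-O10, and each joins an oxygen of one molecule to a carbon of the other. O6, the acid chloride oxygen, goes to the ketone carbon. O10, the ketone oxygen, goes to the ketene carbon. Within the ketene molecule, O6-C4 drops to a single bond, C4-C2 rises to a double bond, and C2-C3 drops to a single bond. Within the ketone, C1-O10 drops to a single bond. Neither molecule loses an atom, and the chlorine stays on C4.

The product holds a new six-membered ring with two oxygens in it. C1 now bears two ring oxygens, the methyl group and the methylene group, and it is drawn as a stereocentre. C4 bears the chlorine and a ring oxygen, C2 keeps its one hydrogen, and C3 bears a ring oxygen and the carbonyl oxygen O5.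

The geometries come from B3LYP-D3(BJ)/def2-SVP; the barriers, electronic energies in the gas phase, count from the complex of the two partners. At B3LYP-D3(BJ)/def2-SVP the saddle point lies 1.8 kcal/mol below the separated molecules and above the complex to which they first bind, 9.3 kcal/mol below them: the barriers here count from that complex. The depth of the complex is no sharp number here: in a double-zeta basis close partners borrow each other's basis functions, and that lowers both the complex and the transition state by a few kcal/mol against the separated molecules. This step's barrier is 7.5 kcal/mol at B3LYP-D3(BJ)/def2-SVP and 8.5 kcal/mol at B3LYP-D3(BJ)/def2-TZVP: it moves by +1.0 kcal/mol. Of its class 248 steps are computed alike: for them that move has a median of +1.7 kcal/mol, and eight of ten lie between +0.8 kcal/mol and +2.4 kcal/mol: this step lies inside that span. In eight of ten or more of these steps the class's median, added to the barrier at B3LYP-D3(BJ)/def2-SVP, gave the barrier at B3LYP-D3(BJ)/def2-TZVP to within 0.9 kcal/mol: on a next step of the class computed alike allow for that much. For this step the sum is 9.2 kcal/mol and the barrier at B3LYP-D3(BJ)/def2-TZVP 8.5 kcal/mol: 0.7 kcal/mol apart, within the allowance; without the median added the miss is 1.0 kcal/mol; this step is itself among the 248 steps counted.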